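I start from the drawing: `CC[C:8]#[N+:2][CH2-:7].C1CC[C:5](=[O:1])C1>>CC[C:8]1=[N:2][CH2:7][O:1][C:5]12CCCC2`. On the left, C8 carries an ethyl group and a triple bond to N2. N2 bears a positive charge. C7 is a methylene end on N2 and bears a negative charge. So the first molecule is a chain of three heavy atoms, C8, N2 and C7, with the ethyl group at one end. The second partner is a five-membered carbon ring with one ketone group. Its carbonyl carbon is C5, and O1 is its oxygen.

Now the right-hand side. Two bonds must form: C8-C5 and C7-O1. C5-O1 drops to a single bond. The carbon-nitrogen triple bond is drawn as a double bond on the right. The formal charges on N2 and C7 are gone. The new ring on the right holds five atoms. I read around it: C8, N2, C7, O1, C5. C5 ends up shared by two rings.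

The step drawn here, read from left to right, is a 1,3-dipolar cycloaddition of a nitrile ylide to a carbonyl group.

That settles the bonds. Four questions remain. How high is the climb to the saddle point? From which starting point do I count it? What does the height become at other levels on the same geometries? Where does the step end?

I fix the convention before any height: barriers are counted from the separated molecules; unless something else is named they are given in electronic energy, in the gas phase, at ωB97M-V/def2-TZVP//B3LYP-D3(BJ)/def2-SVP. The calculation gives a 5.2 kcal/mol barrier in electronic energy above the separated molecules at ωB97M-V/def2-TZVP//B3LYP-D3(BJ)/def2-SVP in the gas phase.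

That is one zero. The two partners also form a complex at the reactant end of the path, and I take that minimum as a second starting point. From there the same saddle point has an 11.5 kcal/mol barrier in electronic energy above the complex of the two partners at ωB97M-V/def2-TZVP//B3LYP-D3(BJ)/def2-SVP in the gas phase.

I want the gap between the two zeros next, at the level of the geometry. Counted from the complex of the two partners the barrier in electronic energy at B3LYP-D3(BJ)/def2-SVP in the gas phase is 8.1 kcal/mol higher than counted from the separated molecules. Keep basis-set superposition in mind: with a double-zeta basis, partners that sit close use each other's basis functions, so the complex and the saddle point both come out a few kcal/mol too low relative to the separated molecules.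

I am done with the zeros and turn to the levels. I hold the geometries fixed and change only the energy evaluation. Side by side, the barrier in electronic energy above the separated molecules in the gas phase, always with the saddle point and the minima on both sides as optimised at B3LYP-D3(BJ)/def2-SVP, comes to 3.4 kcal/mol at B3LYP-D3(BJ)/def2-SVP, 6.2 kcal/mol at M06-2X/def2-TZVP, 2.2 kcal/mol at PBE0-D3(BJ)/def2-SVP, 4.8 kcal/mol at ωB97X-D/def2-SVP and 5.2 kcal/mol at ωB97M-V/def2-TZVP.

Now I take each shift on its own. In electronic energy in the gas phase, the change from B3LYP-D3(BJ)/def2-SVP to M06-2X/def2-TZVP//B3LYP-D3(BJ)/def2-SVP raises the barrier, counted from the separated molecules, by 2.8 kcal/mol. I go on to the next one. In electronic energy in the gas phase, the change from B3LYP-D3(BJ)/def2-SVP to ωB97X-D/def2-SVP//B3LYP-D3(BJ)/def2-SVP raises the barrier, counted from the separated molecules, by 1.4 kcal/mol. One more remains. In electronic energy in the gas phase, the change from B3LYP-D3(BJ)/def2-SVP to PBE0-D3(BJ)/def2-SVP//B3LYP-D3(BJ)/def2-SVP lowers the barrier, counted from the separated molecules, by 1.2 kcal/mol.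

That leaves the last question, the far end of the path.

The step has a reaction energy in electronic energy between the minima at the two ends of the path at B3LYP-D3(BJ)/def2-SVP in the gas phase that comes to -44.1 kcal/mol.

It also has a reaction energy in electronic energy between the minima at the two ends of the path at ωB97M-V/def2-TZVP//B3LYP-D3(BJ)/def2-SVP in the gas phase that comes to -52.3 kcal/mol.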